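The bonds to be made and broken stand in the reaction as drawn, `O[CH2:6]O.C[C:1](N)=[O:8]>>C[C:1](N)([OH:8])[CH:6](O)O`: C6-C1 and H6-O8 form, and C6-H6 breaks. C1-O8, drawn as a double bond in the second molecule, drops to a single bond. Its class: steps of two public data sets, computed anew, in which bonds between the same elements form, break and change their order in the same pattern.

The first molecule is methanediol, `O[CH2:6]O`. Its one carbon, C6, carries two hydroxyl groups and two hydrogen atoms, and H6 is one of those two hydrogens. The second molecule is acetamide, `C[C:1](N)=[O:8]`. Its carbon C1 has three neighbours as drawn: a methyl group, an amino group and the oxygen O8. Both molecules are neutral, and neither holds a ring as drawn.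

The atom that moves between the molecules is H6, which leaves carbon C6 and arrives on oxygen O8. It is a hydrogen on carbon, and the two hydrogens of the hydroxyl groups stay on their own oxygens. The methyl and amino groups on C1 and the two hydroxyl groups on C6 keep their bonds throughout the step as drawn. Each molecule brings two reacting atoms: C6 and H6 from methanediol, C1 and O8 from acetamide. At the saddle point these reacting atoms form a ring of four atoms, in the sequence C6, C1, O8, H6.

The product, `C[C:1](N)([OH:8])[CH:6](O)O`, is a single molecule that keeps every atom of the two reactants. New in it are the carbon-carbon bond C6-C1 and a hydroxyl group on C1, made of O8 and H6. C1 now bears four groups, and C6 now bears one hydrogen, its two hydroxyl groups and C1.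

Barriers from the separated molecules, in electronic energy, in the gas phase, on geometries optimised at B3LYP-D3(BJ)/def2-SVP. This step's barrier is 78.3 kcal/mol at B3LYP/def2-SVP and 73.1 kcal/mol at B3LYP-D3(BJ)/def2-SVP: it moves by -5.2 kcal/mol. Its class, 89 steps computed alike, has a median of -4.8 kcal/mol for that change, with eight of ten from -6.6 kcal/mol to -3.8 kcal/mol: this step lies inside that span. Add the class's median to a barrier at B3LYP/def2-SVP: in eight of ten or more of these steps the sum lay within 1.8 kcal/mol of the barrier at B3LYP-D3(BJ)/def2-SVP; on a next step of the class allow for as much. For this step the sum is 73.5 kcal/mol and the barrier at B3LYP-D3(BJ)/def2-SVP 73.1 kcal/mol: 0.4 kcal/mol apart, within the allowance; without the median added the miss is 5.2 kcal/mol; this step is itself among the 89 steps counted.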